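How far along its path does the saddle point of this step lie, and does the step go with its class?

Let us take it slowly, beginning with the groups on the reacting atoms, which you can read straight off the drawing. The alkene `CNC(=O)[CH:4]=[CH2:3]` has two reacting carbons. C4 carries one hydrogen and the methylamide group, bonded through its carbonyl carbon. C3 is a methylene end with two hydrogens and no group on it. The amide nitrogen bears a methyl group and one hydrogen, and it lies beyond the carbonyl carbon, one atom away from C4.

Now the other partner. The azine `[cH:2]1[cH:1][cH:7][n:9][n:11][cH:5]1` is a six-membered ring of four carbons and two nitrogens, and those nitrogens, N9 and N11, are bonded to each other. Its reacting carbons are C5 and C7, each with one hydrogen and no substituent. C5 has N11 as one ring neighbour and C2 as the other, and C7 has N9 and C1. So each reacting carbon sits directly next to a ring nitrogen. C1 and C2 are bonded to each other and carry one hydrogen apiece.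

Put the two partners side by side and the step as drawn is `[cH:2]1[cH:1][cH:7][n:9][n:11][cH:5]1.CNC(=O)[CH:4]=[CH2:3]>>CNC(=O)[C@@H:4]1[C@@H:5]2[CH:2]=[CH:1][C@@H:7]([N:9]=[N:11]2)[CH2:3]1`. As drawn, from left to right, this step is a Diels-Alder reaction of an azine with an alkene.

Now go through the bonds. Two bonds form: C7-C3 joins the methylene end to the carbon beside N9, and C5-C4 joins the carbon with the methylamide group to the carbon beside N11. C3-C4 drops to a single bond. Around the azine ring, C7-N9, N11-C5, C1-C7 and C2-C5 each drop to a single bond. N9-N11 rises to a double bond, and C2-C1 rises to a double bond. In the product `CNC(=O)[C@@H:4]1[C@@H:5]2[CH:2]=[CH:1][C@@H:7]([N:9]=[N:11]2)[CH2:3]1`, C5 and C7 are joined by three bridges of two atoms each: C2 and C1 with their double bond, N11 and N9 with theirs, and C4 and C3. The methylamide group stays on C4, now the neighbour of C5. The transition state is s-cis: the carbonyl group on C4 has its oxygen on the same side of its bond to C4 as the double bond C3-C4.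

Counted from the complex of the two partners, the energies are electronic, at B3LYP-D3(BJ)/def2-SVP in the gas phase; how far a bond has come is measured by the share made of its change in Wiberg bond order from end to end of the path. 29.4 kcal/mol is the barrier, +1.9 kcal/mol the reaction energy. The saddle point in numbers: C7-C3 2.01 Å (bond order 0.49) and C5-C4 2.19 Å (bond order 0.38). The 422 steps of its class, computed alike, have a median of 42% for how far the two forming bonds have come at the saddle point, and eight of ten lie between 39% and 45%; here it is 46% on the mean: this step lies at the upper edge of that span, within a point of its end. Of these steps the half with a reaction energy of -5.7 kcal/mol or under has its saddle points at a median of 41%, the other half at 44%: in this class the bonds have come less far at the saddle points of the more downhill steps; this step is of the less downhill half. Three classes computed alike, in the order of their median reaction energies, each with that median and with the median of how far the bonds have come at its saddle points: a transfer of two hydrogens from a dihydroarene to an alkene, drawn as one step, 33 steps: -39.0 kcal/mol, 40%; a ring closure of an alpha-diazoimine to a 1,2,3-triazole, 88 steps: -20.4 kcal/mol, 20%; this step's class, 422 steps: -5.7 kcal/mol, 42%. Within 3 points of the median of this step's class: there lie eight of ten or more of its steps, and so much a next step of the class has to allow for; less far the more downhill that next step is. For steps of this kind the more reliable ωB97M-V/def2-TZVP puts the reaction energy about 6 kcal/mol lower than B3LYP-D3(BJ)/def2-SVP does, which would make it about -4 kcal/mol for this step. In electronic energy the step is therefore downhill, not uphill. At ωB97M-V/def2-TZVP the median reaction energy for this step's class would be about -12 kcal/mol in place of -5.7 kcal/mol.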